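The bonds to be made and broken can be picked out of the labelled reaction `Fc1ccc([C:1]#[N+:2][O-:7])cc1.C1CC1[C:3]#[CH:8]>>Fc1ccc(-[c:1]2[n:2][o:7][cH:8][c:3]2C2CC2)cc1`. The left-hand molecule is a nitrile oxide. Its C1 sits on a benzene ring that carries fluorine at the para position, C1 is triple-bonded to N2, and N2 is joined to O7, with a formal plus charge on N2 and a formal minus charge on O7. The right-hand molecule is a terminal alkyne with a triple bond between C3 and C8. C3 carries a cyclopropyl ring of three carbons, and C8 carries one hydrogen. Two bonds form and none breaks outright: C1-C3 forms between the carbon of the nitrile oxide and the alkyne carbon that carries the cyclopropyl ring, and O7-C8 forms between the oxygen and the alkyne carbon that carries the hydrogen. The triple bonds C1-N2 and C3-C8 each become a bond within the new ring, and the formal charges on N2 and O7 are gone. The product holds one new ring of five atoms, with nitrogen and oxygen as neighbours in it and three carbons making up the rest.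

This reaction's class has a card (the numbers of one class's reactions, counted together), which rests on 47 reactions of our own computing; each is, as drawn, a 1,3-dipolar cycloaddition of a nitrile oxide to an alkyne; these reactions all pair a nitrile oxide with a terminal alkyne; for each the path counted is the one that bonds the substituted carbon of the alkyne to the carbon end of the dipole. All energies here are electronic, at ωB97M-V/def2-TZVP//B3LYP-D3(BJ)/def2-SVP in the gas phase, and a barrier is measured from the separated molecules. On the card the middle eight tenths of the barriers run from 10.7 kcal/mol to 16.7 kcal/mol, around a median of 14.2 kcal/mol. On its own members, one left out at a time, the card's estimate errs by 1.9 kcal/mol on the mean and stays within two kcal/mol for 66% of them. Estimated from the other members alone, this reaction's barrier is 14.2 kcal/mol. For this reaction the calculation gives a barrier of 15.6 kcal/mol. The range of eight in ten of the card's barriers has this one inside it. Estimate and calculation lie 1.4 kcal/mol apart, the estimate too low; on the mean the card errs by 1.9 kcal/mol, so this miss is the smaller. At the saddle point, C1-C3: between 2.20 Å and 2.29 Å in eight of ten of the card's reactions, 2.25 Å by the card's estimate, 2.25 Å in the calculation; O7-C8: between 2.26 Å and 2.39 Å in eight of ten of the card's reactions, 2.33 Å by the card's estimate, 2.26 Å in the calculation.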